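`CC[N+:7](=[CH2:2])[O-:1].CC/[CH:3]=[N:9]/C`

C2-C3 and O1-N9 are the two bonds that have to form in `CC[N+:7](=[CH2:2])[O-:1].CC/[CH:3]=[N:9]/C>>CC[N:7]1[CH2:2][C@@H:3](CC)[N:9](C)[O:1]1`. As drawn, from left to right, this step is a 1,3-dipolar cycloaddition of a nitrone to an imine. This way round is one of two ways in which these two partners could add; calculation alone does not settle which way such partners take in an experiment. In this case, partner A is `[CH2:2]=[N+:7]([O-:1])CC`, which bears O1, C2 and N7, and partner B is `CC/[CH:3]=[N:9]/C`, which bears C3 and N9. The drawing of partner A places a formal positive charge on N7 and a formal negative charge on O1, and an ethyl group on N7; C2 is a methylene end. In partner B, C3 carries an ethyl group and N9 a methyl group. O1, N7 and C2 make up a chain of three atoms with N7 in the middle, while C3 and N9 are the two atoms of a double bond. Each end of the chain meets one end of that double bond, so a ring closes. The product `CC[C@@H:3]1[CH2:2][N:7](CC)[O:1][N:9]1C` has a ring of five atoms: N7, C2, C3, N9 and O1. As drawn, C2-N7 drops to a single bond, and C3-N9 drops to a single bond. The formal charges on N7 and O1 are gone from the drawing of the product.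

How long are the new bonds at the transition state, which here has the exo shape, and how far has each come? The optimised structure has 1.90 Å for C2-C3 and 2.22 Å for O1-N9 at the transition state. In the closed ring, the calculation has a C2-C3 distance of 1.55 Å at the product end of the path and an O1-N9 distance of 1.47 Å. For the progress of the bonds, by bond order is meant the Wiberg bond order in the IAO basis, by charge the IAO charge, at B3LYP-D3(BJ)/def2-SVP. At the transition state, C2-C3 is further along than O1-N9, because the bond order of O1-N9 at the transition state, 0.32, is smaller than that of C2-C3, 0.55. In terms of progress, C2-C3 stands at 58% of its change in bond order at the transition state, and O1-N9 stands at 35% of its change in bond order. The two forming bonds have made 46% of their change in bond order on average, and the calculation assigns a synchronicity of 0.76 at the transition state. The bonds already present in the partners carry a C2-N7 bond order of 1.25 at the transition state, a C3-N9 bond order of 1.43 and an N7-O1 bond order of 1.30.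

Where does this point lie between the two ends of the path? The saddle point is central, and the path has a single stage. Which partner gives up electrons on the way there? Partner A has given up 0.09 e of charge at the transition state, and partner B has taken up 0.09 e of charge at the transition state.

How high is the climb, and where does the step end? For the energies, the level is PBE0-D3(BJ)/def2-SVP//B3LYP-D3(BJ)/def2-SVP in the gas phase, the energies are given in electronic energy and a barrier is counted from the complex of the two partners, unless something else is named. The computed climb comes out as a barrier of 26.3 kcal/mol above the complex of the two partners, in electronic energy at PBE0-D3(BJ)/def2-SVP//B3LYP-D3(BJ)/def2-SVP in the gas phase. The step ends with a reaction energy that comes to 4.8 kcal/mol between the minima at the two ends of the path, in electronic energy at PBE0-D3(BJ)/def2-SVP//B3LYP-D3(BJ)/def2-SVP in the gas phase.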